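On seeing the structures, the forecaster thought of a four-membered ring coming apart into two cumulenes, the reverse of two ketenes joining head to tail. The starting material is `O=C1C/C(=C\OC(F)(F)F)O1`, written with labels as `O=[C:5]1[CH2:8]/[C:1](=C\OC(F)(F)F)[O:6]1`. Its ring is made of the carbonyl carbon C5, the methylene carbon C8, the carbon C1 and the ring oxygen O6. C1 also carries a double bond that points out of the ring, to a carbon bearing the trifluoromethoxy group. In the step, C8-C1 breaks and C5-O6 breaks. One fragment is the parent ketene `[CH2:8]=[C:5]=O`, built from C5 and C8. The other is the substituted ketene `[O:6]=[C:1]=COC(F)(F)F`, in which C1 and O6 make up the new carbonyl group.

The forecaster reasoned that a ring opening of this kind could not go with both bonds breaking evenly, so it expected a lopsided transition state. It thought that the bond from the acyl carbon to the ring oxygen was the weaker one, since the lone pairs on the oxygen should help it go. The forecaster therefore expected C5-O6 to be stretched a long way at the top of the climb, and it expected C8-C1 to be only somewhat longer than a normal single bond there. On the energy side, the forecaster argued that joining two ketenes gives off energy, so the reverse would have to pay for that as well as for the barrier of the ring closure itself. It thought the tension stored in the small ring would give some of this back, and it expected the trifluoromethoxy group to do no great service to the barrier. With one bond mostly gone, the other stretched only a bit and the fragments not yet straightened out, the forecaster judged that the transition state should sit in the middle of the path.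

Now to the computed structures, starting with the carbon-carbon bond of the ring. The optimised starting material has C8-C1 measuring 1.50 Å at the reactant end of the path, and the saddle point has C8-C1 measuring 1.63 Å at the transition state. The forecast of 1.75 Å for C8-C1 is 0.12 Å longer than the calculated value and counts as a hit. The other breaking bond is the one between the acyl carbon and the ring oxygen. Here the calculation finds C5-O6 measuring 1.40 Å at the reactant end of the path and then C5-O6 measuring 2.39 Å at the transition state. For this distance, the forecast of 2.10 Å for C5-O6 is 0.29 Å shorter than the calculated value. The saddle point itself is identified by a single imaginary frequency of 341i cm-1, and of the stretching of the two breaking bonds in the imaginary mode, C5-O6 makes up 85%.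

Lengths tell only part of how much bonding is left, and bond orders give the rest. A word on definitions: charges are IAO charges and bond orders are Wiberg bond orders in the IAO basis, at B3LYP-D3(BJ)/def2-SVP. By that count the bond order of C8-C1 at the transition state, 0.74, is larger than that of C5-O6, 0.15. Expressed as progress, C5-O6 stands at 85% of its change in bond order at the transition state, whereas C8-C1 stands at 26% of its change in bond order. The two bonds that stay inside the fragments are also on the move, with a C8-C5 bond order of 1.19 and an O6-C1 bond order of 1.45. The ring oxygen changes its charge as it is let go: the computed values are O6 with a charge of -0.32 e at the reactant end of the path and O6 with a charge of -0.54 e at the transition state. Its former partner goes from C5 with a charge of 0.53 e at the reactant end of the path to C5 with a charge of 0.58 e at the transition state. For the event as a whole the analysis returns a synchronicity of 0.47 at the transition state, and along the path the bonds change in one stage. Where does that put the saddle point between the two ends? On average the two breaking bonds stand at 56% of their change in bond order at the transition state. On the matter of position, the blind forecast that the transition state would be central holds: the transition state is central.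

What remains is the cost of getting there. For the convention, energies are given in electronic energy at ωB97M-V/def2-TZVP//B3LYP-D3(BJ)/def2-SVP in the gas phase, unless something else is named, and a barrier is counted from the minimum at the reactant end of the path. The computed price of the fragmentation is a 32.7 kcal/mol reaction energy in electronic energy between the minima at the two ends of the path at ωB97M-V/def2-TZVP//B3LYP-D3(BJ)/def2-SVP in the gas phase. To reach the saddle point the molecule has to pay a 44.6 kcal/mol barrier in electronic energy above the minimum at the reactant end of the path at ωB97M-V/def2-TZVP//B3LYP-D3(BJ)/def2-SVP in the gas phase. As to that height, the blind forecast of 45.0 kcal/mol for the barrier in electronic energy above the minimum at the reactant end of the path at ωB97M-V/def2-TZVP//B3LYP-D3(BJ)/def2-SVP in the gas phase lies 0.4 kcal/mol over the calculated value and counts as a hit.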